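The forecaster pictured the pyridone as a shuttle at its first sight of the structures. The reaction as drawn is `[NH2+:10]([C@@](C1N2N(C[C@H](NC(/C(c3csc(N)n3)=N\OC)=O)C2=O)CC=1S(C)(=O)=O)([O-:5])OC)CCC.[nH:2]1[c:8](cccc1)=[O:4]>>CO/N=C(\C(=O)N[C@@H]1C(=O)N2C([C@@]([OH:5])([NH:10]CCC)OC)=C(S(=O)(=O)C)CN2C1)c1csc(n1)N.c1cc[c:8]([n:2]c1)[OH:4]`.

The drawing shows a proton relay via 2-pyridone which converts a zwitterionic tetrahedral adduct into the neutral one.

In the drawing two bonds form, O5-H2 and H10-O4, and two break, N10-H10 and N2-H2. O4-C8 drops to a single bond. In the substrate N10 bears a positive charge and O5 a negative one, and in the products neither atom is charged. On the other partner, H2 sits on N2 in the reactant; in the product O4 carries the former H10 and N2 carries no hydrogen.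

The forecaster reasoned that separated charges on atoms bonded to the same carbon would be very costly in the gas phase. It concluded that the step should run strongly downhill and that the transition state should be early. The forecaster judged O5 to be by far the strongest base present. It argued that N2-H2 should be fairly acidic because the anion left behind would be delocalised. The forecaster expected H2 to lead and H10 to follow. It expected the barrier to come mainly from stretching N2-H2. It pictured H2 in the transition state as roughly shared between N2 and O5 but somewhat closer to N2. N2-H2 should be stretched well beyond its normal length, the forecaster reasoned.

Both energies and geometries come from the neural network potential OrbMol v2. Counting starts at the starting minimum, in gas-phase electronic energy; at the start of the path the molecules lie together as a single complex.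

How high is the step? The calculation finds a 4.4 kcal/mol barrier. The blind guess of 3.0 kcal/mol for the barrier lies 1.4 kcal/mol under the calculated value. The start is one located arrangement of the partners, in one conformer, which need not be the lowest.

Now the bonds to H10. On the nitrogen side the computation returns N10-H10 measuring 1.05 Å at the reactant end of the path and N10-H10 measuring 1.11 Å at the saddle. On the oxygen side the optimised structure shows H10-O4 at 1.46 Å at the saddle, set beside H10-O4 at 1.00 Å at the end of the path.

GFN2-xTB supplied the bond orders, of Wiberg's kind. Around H10 the saddle point has a bond order of 0.67 for N10-H10 in the transition structure and a bond order of 0.21 for H10-O4. Within the pyridone ring's carbonyl group it has a bond order of 1.38 for O4-C8. Around H2 the same structure has a bond order of 0.50 for O5-H2 and a bond order of 0.36 for N2-H2.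

Now the lengths around H2. On the oxygen side the transition state has O5-H2 of length 1.15 Å at the saddle point, beside O5-H2 of length 0.99 Å at the product end of the path. The blind guess of 1.28 Å for O5-H2 in the transition structure is 0.13 Å longer than the calculated value.

On the nitrogen side comes N2-H2 measuring 1.05 Å at the path's reactant end, and then N2-H2 measuring 1.35 Å at the saddle point. The guess of 1.22 Å for N2-H2 is 0.13 Å shorter than the calculated value. The potential approximates ωB97M-V in def2-TZVPD. The energy of the saddle point was lowered by three tenths of a kcal/mol, to match DFT on like steps. The electronic energies include no zero-point energy, while a hydrogen moves in this step. Not drawn is a hydrogen bond at all three points, from a hydrogen on nitrogen of the substrate to a sulfonyl oxygen of the substrate.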